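Let us read the two structures before we reach for any energy. The methyl member, as drawn, is `C/[N+:4]([CH2-:10])=[CH:7]/C.Cl[C:8]#[CH:1]>>C[N:4]1[CH2:10][C:8](Cl)=[CH:1][C@H:7]1C`. The acetyl member is `C/[N+:4]([CH2-:10])=[CH:7]/[C:2](C)=[O:5].Cl[C:8]#[CH:1]>>C[N:4]1[CH2:10][C:8](Cl)=[CH:1][C@H:7]1[C:2](C)=[O:5]`. On the left of both we have a chain of three heavy atoms, C10, N4 and C7: C10 is a methylene end with the formal negative charge, N4 holds the formal positive charge and a methyl group of its own, and C7-N4 is drawn double. The partner is the alkyne `[CH:1]#[C:8]Cl`, with the chlorine on C8 and a hydrogen on C1. Two bonds form, C7-C1 and C10-C8. C1-C8 is drawn triple on the left and double on the right, and C7-N4 is drawn single on the right. The product is drawn as a ring of five atoms.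

The one change sits on C7: a methyl group in one member, an acetyl group in the other, joined through its carbonyl carbon C2, which bears O5. C7 is an atom that gains a new bond, so the varied group stands directly on a reacting atom.

The forecaster reasoned that the methyl group would push charge into the ylide and keep it reactive. The forecaster expected the acetyl group to delocalize that charge into its carbonyl and stabilize the reactant. It reasoned that this stabilization would have to be partly undone at the transition state. The forecaster expected the methyl member to have the lower barrier, and it guessed the size of the gap as well.

Unless something else is named, barriers are counted from the separated molecules and given in electronic energy, in the gas phase, at ωB97M-V/def2-TZVP//B3LYP-D3(BJ)/def2-SVP. Now the barriers. The blind forecast that the methyl member would have the lower barrier holds: the barrier in electronic energy above the separated molecules at ωB97M-V/def2-TZVP//B3LYP-D3(BJ)/def2-SVP in the gas phase for the acetyl member, 6.0 kcal/mol, is higher than that for the methyl member, 0.6 kcal/mol. On the size of the gap, the blind forecast of 3.0 kcal/mol for the gap by which the methyl member would lie below the other, both barriers taken in electronic energy above the separated molecules at ωB97M-V/def2-TZVP//B3LYP-D3(BJ)/def2-SVP in the gas phase, came out 2.4 kcal/mol too small. In the calculation, the barrier in electronic energy above the separated molecules at ωB97M-V/def2-TZVP//B3LYP-D3(BJ)/def2-SVP in the gas phase of the methyl member lies 5.4 kcal/mol below that of the acetyl member.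

Now we look at each transition state in turn. In the methyl member the reacting atoms form a ring of five atoms at the transition state. The transition state of the acetyl member is s-cis, with O5 on the same side of its bond to C7 as the double bond C7-N4. The charges are IAO charges and the bond orders are of Wiberg's kind, in the IAO basis, at B3LYP-D3(BJ)/def2-SVP.

The varied group stands on C7. We ask about C7-C1. C7-C1 at the transition state of the methyl member, 2.68 Å, is longer than that bond at the transition state of the acetyl member, 2.59 Å. Then the other new bond, at the methylene end: C10-C8 at the transition state of the acetyl member, 2.33 Å, is shorter than that bond at the transition state of the methyl member, 2.51 Å. Within the acetyl member, C10-C8 at the transition state of the acetyl member, 2.33 Å, is shorter than C7-C1, 2.59 Å. Within the methyl member, C10-C8 at the transition state of the methyl member, 2.51 Å, is shorter than C7-C1, 2.68 Å, and C10-C8 and C7-C1 are about equally far along at the transition state of the methyl member. The transition state is early in both members.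

We turn to the charges on the reacting carbons, member against member. Starting with the group's own carbon, the charge on C7 at the transition state of the acetyl member, -0.19 e, is more negative than that at the transition state of the methyl member, -0.13 e. At the other end of the chain, the charge on C10 at the transition state of the methyl member, -0.33 e, is more negative than that at the transition state of the acetyl member, -0.21 e. On the alkyne side, the charge on C1 at the transition state of the methyl member, -0.28 e, is more negative than that at the transition state of the acetyl member, -0.25 e, and the charge on C8 at the transition state of the acetyl member, -0.13 e, and that at the transition state of the methyl member, -0.13 e, are about the same.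

At the end of the step, the reaction energy in electronic energy between the separate, relaxed molecules of the two sides at ωB97M-V/def2-TZVP//B3LYP-D3(BJ)/def2-SVP in the gas phase for the methyl member, -93.3 kcal/mol, is lower than that for the acetyl member, -78.7 kcal/mol.

Does the C10-C8 distance at the transition state go along with the barrier here?

In this pair the lower barrier in electronic energy above the separated molecules at ωB97M-V/def2-TZVP//B3LYP-D3(BJ)/def2-SVP in the gas phase goes with the longer C10-C8 distance at the transition state.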